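`CC[C:5](COC/[CH:2]=[CH:6]/[CH:9]=[CH2:1])=[CH2:7]`

Look first at what sits on the reacting atoms. C5 carries an ethyl group and a methylene arm, and that arm runs through an ether oxygen and another methylene to C2. C7 is a bare methylene end, double-bonded to C5. C2 is double-bonded to C6, C6 is joined to C9, and C9 is double-bonded to the methylene end C1. The reaction as drawn: `CC[C:5](COC/[CH:2]=[CH:6]/[CH:9]=[CH2:1])=[CH2:7]>>CC[C@:5]12COC[C@@H:2]1[CH:6]=[CH:9][CH2:1][CH2:7]2`.

As drawn, from left to right, this step is an intramolecular Diels-Alder reaction.

Two bonds form, C1-C7 and C2-C5. C9-C6 rises to a double bond. C1-C9 drops to a single bond, C6-C2 drops to a single bond and C7-C5 drops to a single bond. The product holds a six-membered ring fused to a five-membered ring that contains the oxygen.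

What can one expect from that drawing alone? The forecaster reasoned that the unactivated C5-C7 double bond would raise the barrier and that the tether would lower it. The forecaster argued that C1-C7 would form before C2-C5, since two methylene ends could meet more freely. It thought the short tether would hold C2-C5 back. The forecaster pictured a single concerted process with one transition state and no intermediate. The forecaster concluded that the missing activation and the ethyl group on C5 would make the transition state central.

Test all of that against the calculation. Unless something else is named, an energy here is an electronic energy at B3LYP-D3(BJ)/def2-SVP in the gas phase and a barrier is counted from the minimum at the reactant end of the path. The bond orders are of Wiberg's kind, in the IAO basis.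

Where does the transition state lie? 49% of the stretch of the path in which the bonds change lies before the transition state.

What do C1-C7 and C2-C5 look like at that point? Once 49% of the stretch of the path in which the bonds change lies behind, the electronic energy at B3LYP-D3(BJ)/def2-SVP in the gas phase has come to 19.0 kcal/mol above the minimum at the reactant end of the path; C1-C7 measures 2.26 Å (bond order 0.39), C2-C5 measures 2.23 Å (0.32).

How high is that saddle point, and does a second method agree? The calculation gives a barrier of 23.2 kcal/mol at ωB97M-V/def2-TZVP//B3LYP-D3(BJ)/def2-SVP in the gas phase, in electronic energy, above the minimum at the reactant end of the path. The path's own figure is a barrier of 19.0 kcal/mol at B3LYP-D3(BJ)/def2-SVP in the gas phase, in electronic energy, above the minimum at the reactant end of the path. The blind forecast of 25.0 kcal/mol for the barrier in electronic energy above the minimum at the reactant end of the path at B3LYP-D3(BJ)/def2-SVP in the gas phase turned out 6.0 kcal/mol too high.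

Is this saddle point early or late? The blind forecast that the transition state would be central does not hold: early or late is judged here by the bond orders: on average the two forming bonds have come 36% of their way at the transition state (early under 40%, late over 60%), which makes it early; the place on the way, in per cent of the stretch, is a second measure.

Has C1-C7 come further than C2-C5 there? At the transition state, C1-C7 and C2-C5 are about equally far along.

And where along the stretch does each of these two bonds reach its midpoint? C1-C7 is half changed at 55% of the stretch of the path in which the bonds change, and C2-C5 is half changed at 59% of that stretch.

Now the sequence of C1-C7 and C2-C5. The blind forecast that C1-C7 would change before C2-C5 along the path has most of the numbers leaning its way: the midpoints and bond orders put C1-C7 slightly ahead, though not by enough on every measure for a firm call, and the lengths at the transition state point marginally the other way.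

Does the path break into separate parts? The forecast that the path would run in one stage holds: along the path the bonds change in one stage.

What remains to be checked on C1-C7 and C2-C5 further along? Once 96% of the stretch of the path in which the bonds change lies behind, the electronic energy at B3LYP-D3(BJ)/def2-SVP in the gas phase has come to 18.1 kcal/mol below the minimum at the reactant end of the path; C1-C7 measures 1.67 Å (bond order 0.96), C2-C5 measures 1.71 Å (0.87).

At 96% of that stretch the path is not yet at its end: the energy there lies 14.3 kcal/mol above the minimum at the product end of the path.

The step comes with a -32.4 kcal/mol reaction energy at B3LYP-D3(BJ)/def2-SVP in the gas phase, in electronic energy, between the minima at the two ends of the path.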